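`C[C:8]1=[CH:2][CH2:9][N:7]=[N:5]1`

Student: When this ring opens, where along the way does the C9-N7 bond let go, and how high is the climb?

Start with what the drawing shows. The reactant `C[C:8]1=[CH:2][CH2:9][N:7]=[N:5]1` is a ring of five atoms. C8 carries a methyl group and is drawn with a double bond to C2. C2 is joined to the methylene carbon C9, C9 is joined to N7, and N7 is drawn with a double bond to N5, which closes the ring back to C8. In the product `C[C:8](=[N+:5]=[N-:7])[CH:2]=[CH2:9]` the ring is gone. C9-N7 breaks. C9-C2 rises to a double bond, so C9 becomes the end of a vinyl group. C8-C2 drops to a single bond. C8-N5 rises to a double bond, and the two nitrogen atoms now hang on C8 as a diazo group with a formal positive charge on N5 and a formal negative charge on N7. At the transition state the reacting atoms form a ring of five atoms.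

What would one say with nothing but these drawings? The forecaster reasoned that the two pi bonds and the breaking sigma bond reorganise in one cyclic motion. It reasoned that bond breaking and pi shifting would go together, so the path should be smooth and should hold no intermediate. The forecaster thought the closed ring the more stable side, since the diazo group was thought to store charge separation. From an energy cost of that kind it expected a transition state that would look like the open chain. For the height, the forecaster argued that nothing in the ring would push the barrier down by much and that the reverse closure should be easy, and it expected the forward barrier to be the cost of opening plus that easy closure.

Now walk the path and keep your eye on the one bond that is cut. Two conventions come with the numbers: the level is B3LYP-D3(BJ)/def2-SVP in the gas phase and the energies are given in electronic energy, unless something else is named; a barrier is counted from the minimum at the reactant end of the path, and the bond orders are of Wiberg's kind, in the IAO basis.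

Look at C9 and N7 on the reactant side of the summit: 27% into the stretch of the path in which the bonds change, the electronic energy at B3LYP-D3(BJ)/def2-SVP in the gas phase stands at 20.8 kcal/mol above the minimum at the reactant end of the path; C9-N7 is 1.87 Å long (bond order 0.80).

Next, go on to the top of the profile and look at the same pair of atoms. There, 60% into that stretch the energy stands at 33.5 kcal/mol; C9-N7 is 2.22 Å long (bond order 0.44).

That top point is the saddle point itself, and the climb to it comes out as a 33.5 kcal/mol barrier in electronic energy above the minimum at the reactant end of the path at B3LYP-D3(BJ)/def2-SVP in the gas phase. Single-point energies on the same geometries yield a 41.1 kcal/mol barrier in electronic energy above the minimum at the reactant end of the path at ωB97M-V/def2-TZVP//B3LYP-D3(BJ)/def2-SVP in the gas phase.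

With the path walked, the forecast can be checked. On the height: the blind forecast of 30.0 kcal/mol for the barrier in electronic energy above the minimum at the reactant end of the path at B3LYP-D3(BJ)/def2-SVP in the gas phase lies 3.5 kcal/mol under the calculated value. As for where the summit lies, the blind forecast that the transition state would be late holds: judged by how far the bond changes have come, the transition state is late. The forecast that the path would run in one stage holds: the path runs in one stage.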